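`N[c:8]1[c:9](O)[cH:2][cH:7][nH:6]1`

An amino group on C8 and a hydroxyl group on C9 sit side by side on the five-membered ring of the reactant, and the step is drawn as `N[c:8]1[c:9](O)[cH:2][cH:7][nH:6]1>>N[C:8]12[C:9](O)=[CH:2][CH:7]1[NH:6]2`.

What changes in this step is this: a carbon-carbon bond forms, an aromatic carbon-carbon bond becomes a double bond, two aromatic carbon-carbon bonds become single bonds and two aromatic carbon-nitrogen bonds become single bonds; the class of this step holds steps that start from one molecule, taken from two public data sets and computed anew, that share one pattern of such changes with it. The sorting looks at the changing bonds and at which of them share an atom, at nothing beyond in the molecule; the members hold up to 9 non-hydrogen atoms.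

What is the reactant? It is a pyrrole whose ring runs from N6 through C8, C9, C2 and C7 back to N6. N6, C2 and C7 carry one hydrogen each, and C8 and C7 are the two carbons bonded to N6.

Which bonds change? C8-C7 forms across the ring. C8-C9 drops to a single bond, C7-C2 drops to a single bond, and N6-C7 and N6-C8 each drop to a single bond. C9-C2 rises to a double bond.

What is new in the product? A three-membered ring of two carbons and N6 shares the new bond with a four-membered carbon ring. C8 now bears the amino group and no hydrogen, and it is bonded to three ring atoms. C7 bears its hydrogen and is also bonded to three ring atoms. The hydroxyl group stands on C9, at one end of the new double bond, and C2 at the other end bears a hydrogen.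

Both barriers count from the minimum at the reactant end of the path, at B3LYP-D3(BJ)/def2-SVP in the gas phase, with geometries and harmonic frequencies of that level; in this class one molecule passes through the saddle point.

The zero-point energy is the vibrational energy left at absolute zero; the saddle point's share less the starting point's is added to the electronic barrier.

The electronic barrier of this step, 94.8 kcal/mol, becomes 92.4 kcal/mol with zero-point energy: the correction amounts to -2.4 kcal/mol.

In the 58 steps counted for this class the median correction is -2.4 kcal/mol, four in five from -2.9 kcal/mol to -1.6 kcal/mol; this step's correction lies inside that range.

To estimate a further step of this class, take 2.4 kcal/mol off its electronic barrier and expect to be within 0.8 kcal/mol, as for at least four in five counted steps.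

Here: 94.8 kcal/mol less 2.4 kcal/mol leaves 92.4 kcal/mol, against 92.4 kcal/mol computed: 0.0 kcal/mol apart, inside the margin.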